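The cyano member: `N#CC[C:7]1([Br:2])[N:5]=[N:1]1>>N#CC[C:7][Br:2].[N:5]#[N:1]`. The methoxycarbonyl member: `COC(=O)C[C:7]1([Br:2])[N:5]=[N:1]1>>COC(=O)C[C:7][Br:2].[N:5]#[N:1]`.

Taken from left to right as drawn, each of the two reactions is a loss of dinitrogen from a diazirine to a carbene.

The cyano member and the methoxycarbonyl member share one reacting unit: on the left-hand side of each stands a single molecule with a three-membered ring of C7, N5 and N1, in which C7 also carries a bromine atom and a methylene carbon. On the right-hand side of each stand two separate molecules: dinitrogen, made of N5 and N1, and a carbene in which C7 is bonded to the bromine atom and the methylene carbon alone. The bonds C7-N5 and C7-N1 are gone on the right-hand side. N5-N1, drawn double on the left-hand side, is drawn triple on the right-hand side. The one changed group is the substituent on the methylene carbon: a cyano group in the cyano member, a methoxycarbonyl group in the methoxycarbonyl member. On both sides it sits further off from the atoms whose bonds change, with the methylene carbon between it and C7.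

Both reaction energies are defined alike: the difference between the separate, relaxed molecules of the two sides, with the left-hand side subtracted; gas phase and electronic energy are common to the four reaction energies; reaction energies are ranked with their signs, the more negative being the lower, and not ranked at 1.0 kcal/mol or less apart; structures are not part of the comparison: reactants and products are those optimised at B3LYP-D3(BJ)/def2-SVP for both levels.

At B3LYP/def2-SVP the cyano member shows a reaction energy of 10.7 kcal/mol, the methoxycarbonyl member one of 12.2 kcal/mol; the cyano member's reaction energy is the lower of the two, by 1.5 kcal/mol.

The cyano member's reaction energy at B3LYP-D3(BJ)/def2-SVP amounts to 13.7 kcal/mol, the methoxycarbonyl member's to 15.3 kcal/mol: the cyano member is lower in reaction energy by 1.6 kcal/mol.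

The difference, the methoxycarbonyl member's reaction energy less the cyano member's, is what a formal exchange would cost or give: the methoxycarbonyl member's reaction forwards together with the cyano member's backwards.

On going from B3LYP/def2-SVP to B3LYP-D3(BJ)/def2-SVP the reaction energy of the cyano member shifts by +3.0 kcal/mol, the one of the methoxycarbonyl member by +3.1 kcal/mol: the difference goes from +1.5 kcal/mol to +1.6 kcal/mol, a change of 0.1 kcal/mol.

In this class, where 102 pairs of 78 reactions are counted, the median shift of a reaction energy is 2.9 kcal/mol in size, the median change of a difference 0.4 kcal/mol; eight in ten differences change by 1.3 kcal/mol or less; ranking is possible at B3LYP/def2-SVP for 71 pairs: at B3LYP-D3(BJ)/def2-SVP the ranking comes out the same in 55, opposite in 1, too close to call in 15; this pair is one of the pairs counted for the class.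

On a further pair from this class, carry the difference at B3LYP/def2-SVP over unchanged; eight times out of ten the difference at B3LYP-D3(BJ)/def2-SVP lies within 1.3 kcal/mol of that; the ranking is kept in 55 of 71 ranked pairs; single reaction energies are shifted at least twice as much, 2.9 kcal/mol against 0.4 kcal/mol in the median; the 1.3 kcal/mol reflects how the differences scatter, not how accurate either level is.

This pair's own difference changes by 0.1 kcal/mol between the two settings, within the rule's 1.3 kcal/mol; at B3LYP/def2-SVP as at B3LYP-D3(BJ)/def2-SVP, the lower reaction energy belongs to the cyano member.

How often such an estimate holds was counted on some computed cases of the class; for further cases it may hold less often.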